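Notes to self on the cycloaddition of `Cl[C:8]#[N+:1][O-:2]` with `C[C:5](C)=[CH:9]c1ccccc1`, giving `C[C:5]1(C)[O:2][N:1]=[C:8](Cl)[C@@H:9]1c1ccccc1`.

What sits where, as drawn. In the three-atom partner, C8 carries a chlorine and is triply bonded to N1, which has the formal positive charge; O2 hangs on N1 and has the formal negative charge. In the alkene, C5 carries two methyl groups and C9 carries one hydrogen and the phenyl ring. The product is a five-membered ring running C5, O2, N1, C8, C9. The phenyl-bearing carbon ends up next to the chlorine-bearing carbon, and the dimethyl carbon ends up on oxygen.

Bookkeeping of bonds. C8-C9 forms and O2-C5 forms, so a ring closes. C8-N1 drops to a double bond. C9-C5 drops to a single bond. At the saddle point the reacting atoms make a ring of five atoms.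

Questions to carry along the path. Where in the stretch of bond change does the transition state lie? How high is the climb? How long are the two new bonds near the top, and what are their bond orders there? Is there any stop on the way? Where does each new bond reach the middle of its change?

Conventions, once: unless something else is named, an energy here is an electronic energy at B3LYP-D3(BJ)/def2-SVP in the gas phase, and a barrier is counted from the complex of the two partners. Also, the bond orders are of Wiberg's kind, in the IAO basis.

Location of the top: the transition state lies at 23% of the stretch of the path in which the bonds change. In terms of bond progress, judged by how far the bond changes have come, the transition state is early. For the climb itself the calculation finds an 11.6 kcal/mol barrier in electronic energy above the complex of the two partners at B3LYP-D3(BJ)/def2-SVP in the gas phase. A single-point check on the same geometry returns a 14.3 kcal/mol barrier in electronic energy above the complex of the two partners at ωB97M-V/def2-TZVP//B3LYP-D3(BJ)/def2-SVP in the gas phase.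

Now the geometry right beside the top, looking at the two gaps between the partners, the one at the phenyl carbon and the one at the dimethyl carbon: at 25% of the stretch of the path in which the bonds change the electronic energy at B3LYP-D3(BJ)/def2-SVP in the gas phase is 11.5 kcal/mol above the complex of the two partners, with C8-C9 at 2.26 Å (bond order 0.25), O2-C5 at 2.46 Å (0.17).

On the question of a stop along the way, the path runs in one stage.

The midpoints of the two new bonds, each taken for itself. For the carbon-carbon one, C8-C9 reaches half of its change at 41% of the stretch of the path in which the bonds change. For the carbon-oxygen one, O2-C5 reaches half of its change at 53% of that stretch.

What remains is the product end. Things to check there are whether both contacts have reached ordinary single-bond lengths, what bond orders they show, and where the energy stands relative to the starting complex. With the ring closed, at 98% of the stretch of the path in which the bonds change the electronic energy at B3LYP-D3(BJ)/def2-SVP in the gas phase is 37.2 kcal/mol below the complex of the two partners, with C8-C9 at 1.55 Å (bond order 0.95), O2-C5 at 1.63 Å (0.80).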